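On seeing `C=C(CN)C/C=N/C`, the forecaster pictured a single cyclic shift of electrons through a ring of six reacting atoms. The bonds that change can be read from the drawn reaction, `C=[C:7](C/[CH:3]=[N:8]/C)[CH2:1][NH2:4]>>[NH:4]=[CH2:1].C=[C:7]1C[CH:3]1[NH:8]C`. H4 leaves the amine nitrogen, so N4-H4 breaks, and N8-H4 forms at the imine nitrogen. C1-C7 breaks, which releases `C=N`. C7-C3 forms and closes a three-membered ring in `C=[C:7]1C[CH:3]1[NH:8]C`. The methylene group on C7 is drawn as a double bond on both sides of the arrow.

The forecaster reasoned that closing a three-membered ring would make the step costly. It reasoned that the transition state would have to pay for the hydrogen transfer and for the small ring at once. The forecaster judged the departing imine fragment a poor leaving piece, and it thought the imine nitrogen only a moderate acceptor for the hydrogen. The forecaster argued that the reaction should be uphill, since an ordinary carbon-carbon single bond would be exchanged for one in a small ring and a weak pi bond (a mistaken tally, as the new C1-N4 pi bond only replaces the one lost from C3-N8). From this the forecaster inferred that the transition state should lie toward the products. It expected the breaking carbon-carbon bond to be well stretched there, and it expected the hydrogen to be past the midpoint of its transfer. The barrier was expected to lie above the usual range for hydrogen transfers of this family.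

The geometry of the saddle point comes next. The calculation gives 1.83 Å for C7-C3 and 1.09 Å for N8-H4 and 2.04 Å for C1-C7 and 1.58 Å for N4-H4 at the transition state. For reference, the starting minimum has C1-C7 measuring 1.52 Å at the reactant end of the path and N4-H4 measuring 1.02 Å. The located structure has a single imaginary frequency of 645i cm-1, and of the stretching of the four forming and breaking bonds in the imaginary mode, N4-H4 makes up 47%.

How far each bond has gone is a question for the bond orders; the charges are IAO charges and the bond orders are of Wiberg's kind, in the IAO basis, at B3LYP-D3(BJ)/def2-SVP. According to the calculation, N4-H4 stands at 82% of its change in bond order at the transition state, and N8-H4 stands at 80% of its change in bond order. For the two carbon-carbon bonds, C1-C7 stands at 54% of its change in bond order, and C7-C3 stands at 52% of its change in bond order. Over all four, the four forming and breaking bonds have made 67% of their change in bond order on average. As for the course of the path, along the path the bonds change in one stage.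

The energies remain. On convention: what follows is electronic energy at ωB97M-V/def2-TZVP on geometries from B3LYP-D3(BJ)/def2-SVP in the gas phase wherever nothing else is named, with each barrier counted from the minimum at the reactant end of the path. The calculation gives a reaction energy of 43.2 kcal/mol in electronic energy between the minima at the two ends of the path at ωB97M-V/def2-TZVP//B3LYP-D3(BJ)/def2-SVP in the gas phase. For the height of the saddle point, on this one geometry the barrier in electronic energy above the minimum at the reactant end of the path in the gas phase comes to 76.0 kcal/mol at B3LYP-D3(BJ)/def2-SVP, 82.2 kcal/mol at M06-2X/def2-TZVP and 84.6 kcal/mol at ωB97M-V/def2-TZVP.

The verdicts can now be taken item by item. On the position of the saddle point: the blind forecast that the transition state would be late holds: the saddle point is late. On the breaking carbon-carbon bond: the blind forecast of 2.10 Å for C1-C7 at the transition state came out 0.06 Å too long, which counts as a hit. On the breaking bond to hydrogen: the forecast of 1.30 Å for N4-H4 came out 0.28 Å too short. On the barrier: the blind forecast of 52.0 kcal/mol for the barrier in electronic energy above the minimum at the reactant end of the path at ωB97M-V/def2-TZVP//B3LYP-D3(BJ)/def2-SVP in the gas phase came out 32.6 kcal/mol too low.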